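`Nc1nc(OCC2CCCCC2)c(N=O)[c:1]([NH:3][C:2]([CH3:5])=[O:6])n1`
`C[c:9]1non[c:10]1[NH:13][C:8](=[O:11])[CH2:12]Oc1cccc2ccccc12`

The bond that moves joins a carbonyl carbon to an amide nitrogen, drawn as C2-N3 in `Nc1nc(OCC2CCCCC2)c(N=O)[c:1]([NH:3][C:2]([CH3:5])=[O:6])n1` (molecule A) and as C8-N13 in `C[c:9]1non[c:10]1[NH:13][C:8](=[O:11])[CH2:12]Oc1cccc2ccccc12` (molecule B). In each the step is a rotation about the bond from carbon to nitrogen of an N-aryl amide. In both drawings the nitrogen carries a hydrogen, H3 or H13, and a ring carbon, C1 or C10, while the carbonyl carbon carries an oxygen, O6 or O11, and a further carbon, C5 or C12. A neural network potential named OrbMol v2 yielded both energies and geometries. The neighbours of the axis are where the drawings part. In molecule A, C2 ends in the methyl group C5, and C1 belongs to a pyrimidine ring, between a ring nitrogen and a ring carbon that bears a nitroso group. In molecule B, C8 holds the methylene carbon C12, whose ether oxygen leads to a naphthalene ring system, and C10 belongs to an oxadiazole ring, between a ring nitrogen and C9, which bears a methyl group. The molecules differ in more than the groups next to the axis. Away from the axis, the pyrimidine ring also bears an amino group between its ring nitrogens and a cyclohexylmethoxy group beside the nitroso carbon, and the ring oxygen of the oxadiazole sits between its ring nitrogens.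

The drawn bonds stay the same throughout, and the account of molecule A begins with the atoms around the axis. In the starting form H3 of molecule A stands on the side of O6, and in the final form C1 does. The torsion O6-C2-N3-H3 of molecule A is about 0° in the starting form, 97° at the top of the barrier and about 175° in the final form. The torsion angle O6-C2-N3-C1 of molecule A moves from about 175° through -80° at the top of the barrier to about 0°. The angle sum at N3 of molecule A moves from 360° through about 360° at the top of the barrier to 360°. C2-N3 of molecule A reads 1.45 Å at the top of the barrier, against 1.41 Å in the starting form and 1.40 Å in the final form. C2-O6 of molecule A is 1.21 Å in the starting form, 1.19 Å at the top of the barrier and 1.20 Å in the final form. C2-C5 of molecule A is 1.50 Å in the starting form, 1.50 Å at the top of the barrier and 1.51 Å in the final form. The scale is gas-phase electronic energy, from the starting minimum. The rotation requires a barrier of 8.2 kcal/mol for molecule A. A single starting conformer stands behind each barrier. The step of molecule A ends 1.7 kcal/mol above its start, which leaves a barrier of 6.5 kcal/mol for the way back of molecule A. OrbMol v2 approximates ωB97M-V/def2-TZVPD.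

The same order serves for molecule B: sides, torsions, nitrogen angles, bonds around C8, then energies. In the starting form C10 of molecule B stands on the side of O11, and in the final form H13 does. The torsion O11-C8-N13-H13 of molecule B moves from about -165° through 74° at the top of the barrier to about 0°. The torsion O11-C8-N13-C10 of molecule B moves from about -5° through -57° at the top of the barrier to about -175°. At the top of the barrier both groups on N13 of molecule B lean toward O11, one on each face of the carbonyl plane. The sum of the three bond angles at N13 of molecule B reads about 340° at the top of the barrier, against 357° in the starting form and 360° in the final form. A turn about C10-N13 of molecule B comes with the motion. The twist about C10-N13 (zero when flat) of molecule B is about 50° in the starting form, about 35° at the top of the barrier and about 5° in the final form. C8-N13 of molecule B moves from 1.38 Å through 1.46 Å at the top of the barrier to 1.39 Å. In the starting form C8-O11 of molecule B is 1.20 Å, at the top of the barrier 1.19 Å, in the final form 1.20 Å. At the top of the barrier C8-C12 of molecule B comes to 1.51 Å; it is 1.53 Å in the starting form and 1.52 Å in the final form. The rotation here involves a climb of 15.1 kcal/mol to the saddle point for molecule B. One transition state was found for each molecule, and more may exist. The end of molecule B lies 1.3 kcal/mol above the start. The final form needs 13.8 kcal/mol for the reverse step of molecule B. Molecule B has the higher barrier, 6.9 kcal/mol above that of molecule A.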